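`[CH:5]#[N+:9][CH2-:4].FC(F)(F)OC[C:2]#[CH:3]>>FC(F)(F)OC[C:2]1=[CH:3][CH2:4][N:9]=[CH:5]1`

`[CH:5]#[N+:9][CH2-:4].COC(=O)CC[C:2]#[CH:3]>>COC(=O)CC[C:2]1=[CH:3][CH2:4][N:9]=[CH:5]1`

Read from left to right, both reactions drawn here are of one class: each is a 1,3-dipolar cycloaddition of a nitrile ylide to an alkyne.

Same in the trifluoromethoxy member and the (methoxycarbonyl)methyl member: the nitrile ylide `[CH:5]#[N+:9][CH2-:4]`. Its atoms run C5, N9, C4. C5 is a terminal carbon with one hydrogen, triple-bonded to N9, and N9 carries the formal positive charge. C4 is a methylene end with the formal negative charge. Each alkyne is terminal as well: C3 holds a hydrogen and C2 holds the side chain. In both members two bonds form, C5-C2 and C4-C3, and nothing breaks as drawn. C2-C3 goes from a triple bond to a double bond, and the ylide's carbon-nitrogen triple bond becomes a double bond. C2 carries a methylene in both members, and the one change stands on that methylene: a trifluoromethoxy group, attached through its oxygen, in the trifluoromethoxy member, and a (methoxycarbonyl)methyl group, attached through its carbon, in the (methoxycarbonyl)methyl member. The changed group is therefore bonded next to C2, an atom that gains a bond, and stands on neither reacting carbon itself. Each product is a five-membered ring with one nitrogen and two double bonds, with the side chain on a ring carbon.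

The kind of energy and the medium stay the same throughout: electronic energy, in the gas phase; no structure is optimised anew for either level: the geometries are those of B3LYP-D3(BJ)/def2-SVP; both members' barriers are counted from the separated molecules; gaps of 1.0 kcal/mol or less are left uncalled.

At B3LYP-D3(BJ)/def2-SVP the barrier is 2.9 kcal/mol for the trifluoromethoxy member and 6.3 kcal/mol for the (methoxycarbonyl)methyl member: the trifluoromethoxy member has the lower barrier, by 3.4 kcal/mol.

The barriers at B3LYP-D3(BJ)/def2-TZVP are 4.1 kcal/mol for the trifluoromethoxy member and 8.3 kcal/mol for the (methoxycarbonyl)methyl member; the gap is 4.2 kcal/mol, and the lower barrier is the trifluoromethoxy member's.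

With the change of level the trifluoromethoxy member's barrier moves by +1.2 kcal/mol and the (methoxycarbonyl)methyl member's by +2.0 kcal/mol; the (methoxycarbonyl)methyl member's barrier less the trifluoromethoxy member's makes a gap of +3.4 kcal/mol before the change and of +4.2 kcal/mol after, a move of 0.8 kcal/mol.

Taking the counted pairs of the class together, 164 pairs of 191 reactions, the median size of a barrier's move is 1.6 kcal/mol, that of a gap's move 0.2 kcal/mol; 0.6 kcal/mol or less is the move of eight gaps in ten; among the 113 pairs with a called gap at B3LYP-D3(BJ)/def2-SVP the order is the same at B3LYP-D3(BJ)/def2-TZVP for 101, the other way round for none and too close to call for 12; this pair is one of those counted.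

For a further pair of this class, the gap at B3LYP-D3(BJ)/def2-TZVP is estimated as the gap at B3LYP-D3(BJ)/def2-SVP, plus or minus 0.6 kcal/mol in eight cases of ten; the barriers themselves move at least twice as far: 1.6 kcal/mol in the median against 0.2 kcal/mol; how true either level is lies outside these numbers.

The gap of this pair moves by 0.8 kcal/mol, which lies beyond the 0.6 kcal/mol that covers eight cases of ten; the order of the two holds, with the trifluoromethoxy member the lower at B3LYP-D3(BJ)/def2-SVP as at B3LYP-D3(BJ)/def2-TZVP.

How often such an estimate holds was counted on some computed cases of the class; for further cases it may hold less often.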